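`O=[S:9]1(=O)[CH2:1][CH:10]=[CH:2][CH:7]=[C:3](c2cccc(Cl)c2)[CH2:8]1`

C1-S9 and C8-S9 have to break in `O=[S:9]1(=O)[CH2:1][CH:10]=[CH:2][CH:7]=[C:3](c2cccc(Cl)c2)[CH2:8]1>>O=[S:9]=O.Clc1cccc([C:3](/[CH:7]=[CH:2]\[CH:10]=[CH2:1])=[CH2:8])c1`. No atoms that were apart in the reactant end up joined. As drawn, from left to right, this step is a cheletropic loss of sulfur dioxide from a 2,7-dihydrothiepine 1,1-dioxide to a hexa-1,3,5-triene whose middle double bond is cis along the chain.

The reactant is a seven-membered ring, and going round it from sulfur gives S9, C1, C10, C2, C7, C3, C8, then S9 again. S9 carries two oxygens, each drawn with a double bond, and its two ring bonds go to the methylene carbons C1 and C8. The ring holds two double bonds, C10-C2 and C7-C3, joined by the single bond C2-C7. C10, C2 and C7 bear one hydrogen each. C3 bears no hydrogen; its substituent is a phenyl ring with chlorine meta to the point of attachment.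

S9 departs with its two oxygens as sulfur dioxide. In the other product C1-C10 rises to a double bond, C2-C7 rises to a double bond and C3-C8 rises to a double bond, while C10-C2 drops to a single bond and C7-C3 drops to a single bond. C1 is now a methylene end of the chain, C8 is a methylene end branching from C3, and C3 is bonded to C7, C8 and the chlorophenyl ring.

Barriers from the reactant at its lowest located minimum, in electronic energy, in the gas phase, on geometries optimised at B3LYP-D3(BJ)/def2-SVP. From B3LYP/def2-SVP to B3LYP-D3(BJ)/def2-SVP this step's barrier goes from 19.8 kcal/mol to 21.2 kcal/mol: by +1.4 kcal/mol. Among the 109 steps of its class computed alike the median move is +1.6 kcal/mol; between +0.8 kcal/mol and +1.8 kcal/mol lie eight of ten: this step lies inside that span. With the median of the class added, the barrier at B3LYP/def2-SVP met the one at B3LYP-D3(BJ)/def2-SVP within 0.8 kcal/mol in eight of ten or more of the counted steps; the same sum and allowance serve for a next step computed alike. With nothing added this step's barriers at B3LYP/def2-SVP and at B3LYP-D3(BJ)/def2-SVP lie 1.4 kcal/mol apart; adding the median gives 21.4 kcal/mol and leaves 0.2 kcal/mol: within the allowance. This step is itself among the 109 steps counted. B3LYP-D3(BJ)/def2-SVP puts this step's barrier too low: on the same geometries ωB97M-V/def2-TZVP gives 38.1 kcal/mol.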